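A: One ring, one drawn step: `c1ccc(-c2ccc([C:8]3=[CH:2][C:1](=[O:9])[C:6](=[O:10])[O:3]3)cc2)nc1>>c1ccc(-c2ccc([C:8]([CH:2]=[C:1]=[O:9])=[O:3])cc2)nc1.[C-:6]#[O+:10]`. The forecaster thought at once of C6 leaving the five-membered ring as carbon monoxide, with the other four ring atoms unfolding into an open chain. The step drawn here, read from left to right, is a loss of carbon monoxide from a furan-2,3-dione to an alpha-oxoketene.

B: Both O3-C6 and C6-C1 break. How did the forecaster tell the two apart?

A: The forecaster reasoned that O3-C6 should run ahead, helped by the lone pairs of O3 and by the aryl-conjugated carbonyl growing at C8. It reasoned that C6-C1 should trail, in the mistaken belief that a lone pair on C6 still had to develop into the triple bond of carbon monoxide; the lone pair that C6 gains stays on carbon, and the third bond comes from a lone pair on O10.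

B: What would that mean for the lengths at the transition state?

A: The forecaster pictured O3-C6 considerably stretched and C6-C1 only moderately lengthened, and it guessed a length for each.

B: And the height of the climb?

A: The forecaster argued that two bonds had to break with only a gain in pi bonding as compensation, and it guessed the barrier from that balance.

B: What look did it give the transition state?

A: The forecaster judged that one bond far along and the other part way broken would put the transition state central between reactant and product.

B: Now the calculation. What becomes of O3-C6?

A: In the calculation the path begins with O3-C6 measuring 1.39 Å at the reactant end of the path and reaches O3-C6 measuring 2.07 Å at the transition state. The forecast of 2.10 Å for O3-C6 came out 0.03 Å too long, which counts as a hit.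

B: And the carbon-carbon bond?

A: The optimised structures have C6-C1 measuring 1.56 Å at the reactant end of the path and C6-C1 measuring 2.09 Å at the transition state. The forecast of 1.70 Å for C6-C1 came out 0.39 Å too short.

B: What moves in the motion across the saddle point?

A: The optimised transition state has a single imaginary frequency of 255i cm-1. O3-C6 makes up 35% of the stretching of the two breaking bonds in the imaginary mode, and C6-C1 makes up 65% of the stretching of the two breaking bonds in the imaginary mode.

B: How far have the two bonds come by then?

A: Charges are IAO charges and bond orders are Wiberg bond orders in the IAO basis, at B3LYP-D3(BJ)/def2-SVP. O3-C6 stands at 76% of its change in bond order at the transition state, while C6-C1 stands at 60% of its change in bond order. On average the two breaking bonds stand at 68% of their change in bond order. The blind forecast that the transition state would be central does not hold: the transition state is late.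

B: What of the bonds that neither form nor break in the drawing?

A: The same structure carries a bond order of 1.55 for O3-C8 at the transition state, a bond order of 1.45 for C1-C2 and a bond order of 2.39 for C6-O10.

B: And the charges on C6 and C1?

A: The path begins with a charge of 0.47 e on C6 at the reactant end of the path and reaches a charge of 0.27 e on C6 at the transition state. For the other carbon the path begins with a charge of 0.29 e on C1 at the reactant end of the path and reaches a charge of 0.43 e on C1 at the transition state.

B: That leaves the energies. What does the whole step cost, and how high is the climb?

A: What follows is electronic energy at PBE0-D3(BJ)/def2-SVP on geometries from B3LYP-D3(BJ)/def2-SVP in the gas phase wherever nothing else is named, with each barrier counted from the reactant at its lowest located minimum. The calculation gives a reaction energy in electronic energy between the separate, relaxed molecules of the two sides at PBE0-D3(BJ)/def2-SVP//B3LYP-D3(BJ)/def2-SVP in the gas phase that comes to 30.6 kcal/mol. The climb comes out as a 35.1 kcal/mol barrier in electronic energy above the reactant at its lowest located minimum at PBE0-D3(BJ)/def2-SVP//B3LYP-D3(BJ)/def2-SVP in the gas phase. The blind forecast of 32.0 kcal/mol for the barrier in electronic energy above the reactant at its lowest located minimum at PBE0-D3(BJ)/def2-SVP//B3LYP-D3(BJ)/def2-SVP in the gas phase came out 3.1 kcal/mol too low. With the geometries unchanged, a better level, ωB97M-V/def2-TZVP, gives this step a barrier of 28.4 kcal/mol and a reaction energy of +14.6 kcal/mol.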